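The reactant `C[O:4][C:3](=[O:1])[C:6](N)=[CH2:9]` is a methyl ester whose carbonyl carbon C3 carries the carbonyl oxygen O1, the methoxy oxygen O4 and the alkene carbon C6. C6 bears an amino group and is doubly bonded to the terminal methylene carbon C9. In the product `C[O:4][CH2:9][C:6](N)=[C:3]=[O:1]` the methoxy group sits on C9. The drawn structures show what must happen: O4-C3 breaks and C9-O4 forms. C9-C6 drops to a single bond, and C6-C3 rises to a double bond. What remains of the ester carbon is a cumulated unit of C6, C3 and O1. The reacting atoms O4, C3, C6 and C9 form a ring of four atoms at the transition state.

From the structures alone, the forecaster reasoned that a shift of this kind through a four-centre arrangement should be symmetry-disfavoured. The forecaster thought that the amino group on C6 might ease the migration without removing that penalty. It reasoned that the ester should be the more stable side, so the barrier was expected to be very high. The forecaster argued that C9 and O4 start apart, so that O4-C3 would have to stretch before bonding to C9 could develop. The forecaster inferred from the unfavourable energy balance that the transition state would lie late. The forecaster pictured no hidden intermediate, so a path in one stage was expected.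

Two conventions are needed to follow the path. On the energies, the level is B3LYP-D3(BJ)/def2-SVP in the gas phase and the energies are given in electronic energy, unless something else is named; a barrier is counted from the minimum at the reactant end of the path. On the bonds, by bond order is meant the Wiberg bond order in the IAO basis.

At the reactant end the thing to look at is the distance from the methoxy oxygen to the methylene carbon, beside the ester bond that still ties O4 to the carbonyl carbon: at 3% of the stretch of the path in which the bonds change the electronic energy at B3LYP-D3(BJ)/def2-SVP in the gas phase is 31.6 kcal/mol above the minimum at the reactant end of the path, with C9-O4 at 2.33 Å (bond order 0.02), O4-C3 at 1.39 Å (0.98).

The next question is how high the top of the path lies. At the level of the geometry the calculation finds a barrier of 75.6 kcal/mol in electronic energy above the minimum at the reactant end of the path at B3LYP-D3(BJ)/def2-SVP in the gas phase. A second functional on the same geometry yields a barrier of 76.9 kcal/mol in electronic energy above the minimum at the reactant end of the path at ωB97M-V/def2-TZVP//B3LYP-D3(BJ)/def2-SVP in the gas phase. On the height, the blind forecast of 60.0 kcal/mol for the barrier in electronic energy above the minimum at the reactant end of the path at B3LYP-D3(BJ)/def2-SVP in the gas phase was 15.6 kcal/mol too low.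

Where on the path does this summit stand? The transition state comes at 46% of the stretch of the path in which the bonds change. The blind forecast that the transition state would be late does not hold: judged by how far the bond changes have come, the transition state is central.

Now the sequence of the two bonds to oxygen. C9-O4 reaches half of its change at 45% of the stretch of the path in which the bonds change, and O4-C3 reaches half of its change at 49% of that stretch. The blind forecast that O4-C3 would change before C9-O4 along the path does not hold: along the path C9-O4 and O4-C3 change together.

Does the path pause anywhere between the two ends? As to its shape, the forecast that the path would run in one stage holds: the path has a single stage.

What is left is the product end, where the same two distances to O4 are read once again, now with the methoxy group on the former methylene carbon: at 99% of the stretch of the path in which the bonds change the electronic energy at B3LYP-D3(BJ)/def2-SVP in the gas phase is 48.1 kcal/mol above the minimum at the reactant end of the path, with C9-O4 at 1.43 Å (bond order 0.94), O4-C3 at 2.22 Å (0.08).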